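The question is how far along its path the saddle point of this step lies, and where that places the step among the others of its class. Read from the structures of `C[C:1]#[N+:3][N-:4]c1ccccc1.C[C:9]#[C:8]C=O>>C[c:1]1[n:3][n:4](-c2ccccc2)[c:9](C)[c:8]1C=O`, a methyl group sits on C1 and a phenyl group on N4, and C1 and N4 are the two end atoms of the three-atom chain C1, N3, N4 in `C[C:1]#[N+:3][N-:4]c1ccccc1`. N3, the middle atom of that chain, bears no group at all: it is bonded to C1 and N4 alone. As drawn, it carries the formal positive charge and N4 the formal negative charge, and C1 is joined to N3 by a triple bond. In `C[C:9]#[C:8]C=O` the reacting atoms are the two carbons of the triple bond: C9 bears a methyl group, and C8 bears an aldehyde group, whose carbonyl carbon is bonded directly to C8.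

The step drawn here, read from left to right, is a 1,3-dipolar cycloaddition of a nitrile imine to an alkyne.

Two bonds form in this step. C1-C8 forms between the carbon of the nitrile imine and the alkyne carbon that bears the aldehyde group. N4-C9 forms between the nitrogen that bears the phenyl group and the alkyne carbon that bears a methyl group. No bond breaks outright. C1-N3 and C8-C9 are drawn as triple bonds on the left and as ring bonds on the right, and each of these two atom pairs stays bonded. The formal charges drawn on N3 and N4 are absent from the product.

The product `C[c:1]1[n:3][n:4](-c2ccccc2)[c:9](C)[c:8]1C=O` is a pyrazole, a ring of five atoms, two of them nitrogen. Going round it, C1 is bonded to N3, N3 to N4, N4 to C9, C9 to C8, and C8 back to C1. Every group stays on the atom that bore it in the reactants: C1 and C9 each carry a methyl group, N4 carries the phenyl group, and C8 carries the aldehyde group. C8 thus stands between the two carbons that bear methyl groups, and N3 remains the one ring atom with no group on it.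

How far a bond has come means the share that it has made of its change in Wiberg bond order between the path's two ends; energies are electronic, at B3LYP-D3(BJ)/def2-SVP, in the gas phase, counted from the complex of the two partners. The barrier comes to 11.2 kcal/mol, the reaction energy to -97.9 kcal/mol. The saddle point in numbers: C1-C8 2.34 Å (bond order 0.20) and N4-C9 2.36 Å (bond order 0.21). There the two forming bonds have come 16% of their way on the mean; in its class, 149 steps computed alike, the median is 15% and eight of ten lie between 13% and 17%: this step lies at the upper edge of that span, within a point of its end. These steps split at their median reaction energy, -107.9 kcal/mol: the more downhill half has its saddle points at a median of 14%, the other half at 16%: 2 points apart, the more downhill half the less far along, but step by step the tie is weak (a correlation of +0.44 between reaction energy and progress; under +0.50): in this class the two halves do not part clearly; this step is of the less downhill half. Three classes computed alike, in the order of their median reaction energies, each with that median and with the median of how far the bonds have come at its saddle points: this step's class, 149 steps: -107.9 kcal/mol, 15%; a [3,3]-sigmatropic rearrangement of an allylic cyanate or thiocyanate to an isocyanate or isothiocyanate, 162 steps: -29.8 kcal/mol, 38%; a loss of carbon monoxide from a furan-2,3-dione to an alpha-oxoketene, 158 steps: +18.8 kcal/mol, 69%. Eight of ten or more of the steps of this step's class keep within 2 points of its median; allow for as much on a next step of the class.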